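How far along its path does the saddle point of the step `N#Cc1cccc([C:2](=[O:4])/[CH:1]=[CH:8]\[O:6][SiH3:9])c1>>N#Cc1cccc(/[C:2]([O:4][SiH3:9])=[CH:1]/[CH:8]=[O:6])c1` lie, and where does that place it among the steps of its class? The bond to be made is O4-Si9 and the bond to be broken is O6-Si9. As drawn, from left to right, this step is a 1,5-shift of a silyl group between the two oxygens of a silyl enol ether of a 1,3-dicarbonyl compound.

The atoms that take part run in a chain, O4, C2, C1, C8, O6, and the silicon atom Si9 moves from one end of that chain to the other. In the reactant, C2 is a ketone carbon: it holds O4 as its carbonyl oxygen, and it is joined to C1 and to an aromatic ring. C1 and C8 share a carbon-carbon double bond, each of them carries one hydrogen, and C8 also holds O6. O6 is singly bonded to C8 and to Si9. Si9 carries three hydrogens besides.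

In the product, the same atoms are joined in a new way. O4-Si9 forms and O6-Si9 breaks. Along the chain the drawn bonds change over: O4-C2 drops to a single bond, C2-C1 rises to a double bond, C1-C8 drops to a single bond, and C8-O6 rises to a double bond. C8 is then an aldehyde carbon with O6 as its carbonyl oxygen and one hydrogen, and C2 is an alkene carbon that holds O4, C1 and the aromatic ring. O4 sits between C2 and Si9. No atom enters or leaves, so the product is an isomer of the reactant.

C2 bears the aromatic ring, a benzene ring bonded to C2 through one ring carbon. That ring has one other group, a cyano group, meta to the ring carbon on C2. C1 and C8 each bear a hydrogen and no other group. The two ends of the chain differ as drawn: O4 lies next to the carbon with the aromatic ring, and O6 lies next to the carbon with a hydrogen. Reactant and product are thus two different compounds, a ketone on the left and an aldehyde on the right.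

How far a bond has come means the share that it has made of its change in Wiberg bond order between the path's two ends; energies are electronic, at B3LYP-D3(BJ)/def2-SVP, in the gas phase, counted from the minimum at the reactant end of the path. 5.9 kcal/mol up to the saddle point, +1.1 kcal/mol from end to end of the path. The saddle point has O4-Si9 at 1.91 Å (bond order 0.46) and O6-Si9 at 1.90 Å (bond order 0.47). On the mean the two forming and breaking bonds have come 50% of their way at the saddle point; the 49 steps of its class computed alike show a median of 50%, eight of ten between 49% and 50%: this step lies at the upper edge of that span, within a point of its end. Halved at the median of their reaction energies, +0.7 kcal/mol, these steps show a median of 50% at the saddle points of the less uphill half and of 50% in the other half: within a point of each other: in this class the two halves do not part; this step is of the more uphill half. Beside two other classes computed alike, from the most downhill on, each with its median reaction energy and the median of how far the bonds have come at its saddle points: 171 steps of the kind a 1,3-dipolar cycloaddition of a nitrile ylide to an alkene: -61.9 kcal/mol, 23%; 54 steps of the kind a 1,4-shift of a hydrogen from the syn alkyl group of a carbonyl oxide to its end oxygen: -17.3 kcal/mol, 44%; this step's own class, 49 steps: +0.7 kcal/mol, 50%. Eight of ten or more of the steps of this step's class keep within one point of its median; allow for as much on a next step of the class. At the more reliable ωB97M-V/def2-TZVP the median reaction energy for the 1,3-dipolar cycloaddition of a nitrile ylide to an alkene would be about -70 kcal/mol in place of -61.9 kcal/mol.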